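The question is how far the barrier of this one saddle point differs from level to level of theory.

In the reactant `C[N+:7](C)([O-:4])[CH2:9]/[CH:3]=[CH:6]/c1cccc(F)c1`, N7 bears two methyl groups and O4, with a formal positive charge on N7 and a formal negative charge on O4. The fourth group on N7 is the methylene carbon C9, which is joined to C3. C3 is double-bonded to C6, and C6 carries a phenyl ring with fluorine in the meta position. O4 and C6 are thus the two ends of the chain O4, N7, C9, C3, C6.

The reaction as drawn is `C[N+:7](C)([O-:4])[CH2:9]/[CH:3]=[CH:6]/c1cccc(F)c1>>C[N:7](C)[O:4][C@@H:6](c1cccc(F)c1)[CH:3]=[CH2:9]`. C6-O4 forms and C9-N7 breaks. C3-C9 rises to a double bond, and C6-C3 drops to a single bond. O4 stays on N7, both formal charges are gone, and C6 is now a stereocentre.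

As drawn, from left to right, this step is a [2,3]-Meisenheimer rearrangement of an allylic amine oxide.

The saddle point and the minima on both sides were optimised at B3LYP-D3(BJ)/def2-SVP, and every other level here is a single point on those geometries. What does each of those levels do to the barrier? How high is the barrier at each one? And what reaction energy goes with each?

To fix the convention, energies are given in electronic energy at B3LYP-D3(BJ)/def2-SVP in the gas phase, unless something else is named, and a barrier is counted from the reactant at its lowest located minimum.

The shifts come first, level by level. Set against B3LYP-D3(BJ)/def2-SVP, PBE0-D3(BJ)/def2-SVP//B3LYP-D3(BJ)/def2-SVP raises the barrier, counted from the reactant at its lowest located minimum, by 3.2 kcal/mol, both in electronic energy in the gas phase. The next level differs from that one in its basis set alone. Set against B3LYP-D3(BJ)/def2-SVP, PBE0-D3(BJ)/def2-TZVP//B3LYP-D3(BJ)/def2-SVP raises the barrier, counted from the reactant at its lowest located minimum, by 6.0 kcal/mol, both in electronic energy in the gas phase. Two further levels remain, each with a functional of its own. Set against B3LYP-D3(BJ)/def2-SVP, ωB97X-D/def2-SVP//B3LYP-D3(BJ)/def2-SVP raises the barrier, counted from the reactant at its lowest located minimum, by 6.8 kcal/mol, both in electronic energy in the gas phase. The last of the four completes the set. Set against B3LYP-D3(BJ)/def2-SVP, ωB97M-V/def2-TZVP//B3LYP-D3(BJ)/def2-SVP raises the barrier, counted from the reactant at its lowest located minimum, by 11.2 kcal/mol, both in electronic energy in the gas phase.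

Now the barriers themselves, in the same order. The calculation starts from a barrier in electronic energy above the reactant at its lowest located minimum at B3LYP-D3(BJ)/def2-SVP in the gas phase that comes to 9.2 kcal/mol. The first single point yields a barrier in electronic energy above the reactant at its lowest located minimum at PBE0-D3(BJ)/def2-SVP//B3LYP-D3(BJ)/def2-SVP in the gas phase that comes to 12.4 kcal/mol. The second has a barrier in electronic energy above the reactant at its lowest located minimum at PBE0-D3(BJ)/def2-TZVP//B3LYP-D3(BJ)/def2-SVP in the gas phase that comes to 15.2 kcal/mol. For the third, the saddle point carries a barrier in electronic energy above the reactant at its lowest located minimum at ωB97X-D/def2-SVP//B3LYP-D3(BJ)/def2-SVP in the gas phase that comes to 16.0 kcal/mol. The fourth yields a barrier in electronic energy above the reactant at its lowest located minimum at ωB97M-V/def2-TZVP//B3LYP-D3(BJ)/def2-SVP in the gas phase that comes to 20.4 kcal/mol.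

There remains the product set against the reactant. The optimised minima have a -12.6 kcal/mol reaction energy in electronic energy between the separate, relaxed molecules of the two sides at B3LYP-D3(BJ)/def2-SVP in the gas phase. The single points with the first pair of levels come to a -12.3 kcal/mol reaction energy in electronic energy between the separate, relaxed molecules of the two sides at PBE0-D3(BJ)/def2-SVP//B3LYP-D3(BJ)/def2-SVP in the gas phase and a -8.4 kcal/mol reaction energy in electronic energy between the separate, relaxed molecules of the two sides at PBE0-D3(BJ)/def2-TZVP//B3LYP-D3(BJ)/def2-SVP in the gas phase. The remaining pair comes to a -14.4 kcal/mol reaction energy in electronic energy between the separate, relaxed molecules of the two sides at ωB97X-D/def2-SVP//B3LYP-D3(BJ)/def2-SVP in the gas phase and a -11.4 kcal/mol reaction energy in electronic energy between the separate, relaxed molecules of the two sides at ωB97M-V/def2-TZVP//B3LYP-D3(BJ)/def2-SVP in the gas phase.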